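Start with the groups around the reacting atoms, as drawn: `C[Si](C)(C)C/[N:1]=[CH:6]/[O:2][C:7](C)=O>>C[Si](C)(C)C[N:1]([C:7](C)=O)[CH:6]=[O:2]`. The left side is `CC(=O)O/C=N/C[Si](C)(C)C`, and the right side is `CC(=O)N(C=O)C[Si](C)(C)C`.

The step drawn here, read from left to right, is a Mumm rearrangement.

On the left, N1 carries a trimethylsilylmethyl group through its methylene carbon and is double-bonded to C6. C6 bears one hydrogen and is singly bonded to O2. O2 is singly bonded to C7, the carbonyl carbon of an acetyl group, so C7 bears a methyl group and a doubly bonded oxygen. N1 and O2 are both neighbours of C6, with C7 on the oxygen end. On the right, N1 has three carbon neighbours: the methylene carbon, C6 and C7. C6 is now a formyl carbon, with its hydrogen and a double bond to O2, and C7 is the carbonyl carbon of an acetyl group on nitrogen. N1-C7 is the new bond on the product side. O2-C7 is gone, so C7 passes from O2 to N1. C6-O2 rises to a double bond, and C6-N1 drops to a single bond. Both molecules are neutral as drawn, and neither holds a ring.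

All energies are electronic energies in the gas phase; the geometries come from B3LYP-D3(BJ)/def2-SVP and stay the same at both levels; a reaction energy is the difference between the reactant and the product, each at its lowest located minimum. At B3LYP-D3(BJ)/def2-SVP this step's reaction energy is -18.8 kcal/mol; at ωB97M-V/def2-TZVP it is -16.5 kcal/mol: a shift of +2.3 kcal/mol. Among the 147 steps counted for this class, the median shift is +2.3 kcal/mol, with eight of ten between +1.5 kcal/mol and +3.1 kcal/mol; among those counted, this step lies inside that span. For a further step in this class, its reaction energy at B3LYP-D3(BJ)/def2-SVP plus 2.3 kcal/mol stands for the one at ωB97M-V/def2-TZVP, with a margin of 0.8 kcal/mol (how far the span above reaches from its median); such a margin covers the move from one level to the other and says nothing of the error left at the second. Worked on this step, -18.8 kcal/mol plus 2.3 kcal/mol makes -16.5 kcal/mol: the value at ωB97M-V/def2-TZVP, to the tenth.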